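`CC(C)C[C@H:7]([CH:4]=[CH2:1])[O:8][C:5](C)=[CH2:2]>>CC(C)C/[CH:7]=[CH:4]/[CH2:1][CH2:2][C:5](C)=[O:8]`

`C[C:5]([O:8][C@H:7](c1ccco1)[CH:4]=[CH2:1])=[CH2:2]>>C[C:5](=[O:8])[CH2:2][CH2:1]/[CH:4]=[CH:7]/c1ccco1`

Taken from left to right as drawn, the one reaction is a Claisen-type [3,3]-sigmatropic rearrangement of an allyl vinyl or allyl aryl ether, sulfide or amine and so is the other.

The single change between the two structures is the group on C7: an isobutyl group in the isobutyl member, a 2-furyl ring in the 2-furyl member. On the left-hand side of each reaction stands an ether, in which O8 links C7 to C5. There, C7 also carries a vinyl unit made of C4 and C1, and C5 carries a methyl group and a double bond to the terminal carbon C2. On the right-hand side stands an open-chain ketone with a carbon-carbon double bond: O8 is the carbonyl oxygen on C5, a chain runs from C5 through C2 and C1 to C4, and C4 is double-bonded to C7. In both members, C2-C1 forms and O8-C7 breaks. C5-O8 rises to a double bond, as does C7-C4, while C2-C5 and C4-C1 each drop to a single bond. The changed group sits directly on C7, an atom whose bonds change, on both sides of both reactions. The atom that joins it to C7 is a methylene carbon in the isobutyl member and, in the 2-furyl member, a ring carbon next to the ring oxygen.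

Both reaction energies are defined alike: the difference between the reactant and the product, each at its lowest located minimum, with the left-hand side subtracted; which member has the lower, that is the more negative, reaction energy is said only for differences above 1.0 kcal/mol; the four numbers rest on the structures optimised at B3LYP-D3(BJ)/def2-SVP, on which the harmonic frequencies are computed at the same level; what is compared throughout is the reaction energy at B3LYP-D3(BJ)/def2-SVP in the gas phase; the conditions behind a free energy are an ideal gas at 1 atm for each molecule, and 298.15 K.

In electronic energy the reaction energy of the isobutyl member is -20.4 kcal/mol and that of the 2-furyl member -27.4 kcal/mol: a difference of 7.0 kcal/mol, and the 2-furyl member lies lower.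

The isobutyl member has a reaction energy of -20.3 kcal/mol in free energy, the 2-furyl member one of -27.8 kcal/mol; the two differ by 7.5 kcal/mol, with the 2-furyl member the lower.

On paper, the 2-furyl member's reaction forwards and the isobutyl member's backwards add up to an exchange, whose energy is the 2-furyl member's reaction energy less the isobutyl member's.

The step from electronic energy to free energy changes the reaction energy of the isobutyl member by +0.1 kcal/mol and that of the 2-furyl member by -0.4 kcal/mol; the difference reads -7.0 kcal/mol in electronic energy and -7.5 kcal/mol in free energy and so changes by 0.5 kcal/mol.

For 1,477 pairs from 1,515 reactions of the class, by size, reaction energies shift by 0.7 kcal/mol in the median and differences change by 0.6 kcal/mol; eight in ten differences change by no more than 1.2 kcal/mol; a lower member is named in electronic energy in 1,083 pairs; in free energy that member stays lower in 939, gives way in none, and the call is too close in 144; this pair is part of that count.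

For a pair of the class that was not counted, the difference in electronic energy is kept as the estimate in free energy, with 1.2 kcal/mol either way covering eight cases out of ten; of the 1,083 ranked pairs the ranking survives in 939; for a single reaction energy the median shift is 0.7 kcal/mol, above the difference's 0.6 kcal/mol yet under two times that; agreement between the two settings is counted; the accuracy of the harmonic treatment is a separate matter.

Held against that rule, this pair's difference changes by 0.5 kcal/mol, within the rule's 1.2 kcal/mol; the 2-furyl member stays the lower member, in electronic energy and in free energy.

How often such an estimate holds was counted on some computed cases of the class; for further cases it may hold less often.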